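`CC(C)[N:6]=[N+:2]=[N-:7].C[C:9]1=[CH:1]C1>>CC(C)[N:6]1[N:2]=[N:7][C@@H:1]2C[C@:9]12C`

`N#CC[N:6]=[N+:2]=[N-:7].C[C:9]1=[CH:1]C1>>C[C@:9]12C[C@H:1]1[N:7]=[N:2][N:6]2CC#N`

The two reactions drawn here belong to one class: read from left to right, each is a 1,3-dipolar cycloaddition of an azide to an alkene.

Same in the isopropyl member and the cyanomethyl member: the alkene partner, methylcyclopropene, a three-membered carbon ring with its double bond between C9 and C1. C9 carries a methyl group, C1 a hydrogen, and the third ring carbon is a methylene. Same too: the azide chain N6, N2, N7, with N2 formally positive and N7 formally negative. Two bonds form in each reaction, N6-C9 and N7-C1. The substituted azide nitrogen ends up on the methyl-bearing alkene carbon, and the terminal nitrogen on the carbon with the hydrogen. No bond is drawn as breaking. N6-N2 drops to a single bond, C9-C1 drops to a single bond, and N2-N7 is drawn double on both sides. The one change is the group on N6: an isopropyl group in the isopropyl member; in the cyanomethyl member, a methylene joined to N6 and bearing the cyano group. Either way the group sits directly on an atom that gains a bond. Each product is bicyclic: a five-membered ring of N6, N2, N7, C1 and C9, fused along C9-C1 to the three-membered ring, with the methyl group on C9.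

Both members' barriers are counted from the separated molecules; the kind of energy and the medium stay the same throughout: electronic energy, in the gas phase; both levels are asked on one set of geometries, optimised at B3LYP-D3(BJ)/def2-SVP; gaps of 1.0 kcal/mol or less are left uncalled.

For the isopropyl member the barrier at M06-2X/def2-TZVP is 17.8 kcal/mol, for the cyanomethyl member it is 16.5 kcal/mol; between the two lies a gap of 1.3 kcal/mol, the cyanomethyl member being the lower.

The barriers at ωB97M-V/def2-TZVP are 15.2 kcal/mol for the isopropyl member and 14.0 kcal/mol for the cyanomethyl member; between the two lies a gap of 1.2 kcal/mol, the cyanomethyl member being the lower.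

Going from M06-2X/def2-TZVP to ωB97M-V/def2-TZVP, the barrier of the isopropyl member moves by -2.6 kcal/mol, that of the cyanomethyl member by -2.5 kcal/mol: the gap (the cyanomethyl member's barrier less the isopropyl member's) goes from -1.3 kcal/mol to -1.2 kcal/mol and so moves by 0.1 kcal/mol.

With 490 pairs of 505 reactions of this class counted, a gap moves by 0.2 kcal/mol in the median where a barrier moves by 2.3 kcal/mol (sizes alone), and by 0.4 kcal/mol or less in eight pairs of ten; 271 of the pairs have a gap that is called at M06-2X/def2-TZVP: at ωB97M-V/def2-TZVP the order is kept in 256 of these, turned round in none and too close to call in 15; the count holds this pair too.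

If a further pair of this class is in question, the estimate of the gap at ωB97M-V/def2-TZVP is the gap at M06-2X/def2-TZVP, to within 0.4 kcal/mol in eight cases of ten; the barriers themselves move at least twice as far: 2.3 kcal/mol in the median against 0.2 kcal/mol; these numbers leave aside how near either level comes to the truth.

This pair's own move of the gap, 0.1 kcal/mol, lies within the 0.4 kcal/mol of eight in ten; and the order stands: the lower barrier is the cyanomethyl member's at M06-2X/def2-TZVP and at ωB97M-V/def2-TZVP.

How often such an estimate holds was counted on some computed cases of the class; for further cases it may hold less often.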